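`COC(=O)[C:5]1=[C:8](C=O)[C@@H:7]2O[C@H:4]1[CH:6]=[CH:9]2`

A methyl ester group on C5 and a formyl group on C8 stand at the two ends of a ring double bond in the reaction `COC(=O)[C:5]1=[C:8](C=O)[C@@H:7]2O[C@H:4]1[CH:6]=[CH:9]2>>COC(=O)[c:5]1[c:8](C=O)[cH:7]o[cH:4]1.[CH:9]#[CH:6]`. As drawn, from left to right, this step is a retro-Diels-Alder loss of an alkyne from a 7-oxanorbornadiene to a furan.

What does the reactant hold at its other reacting atoms? C4 and C7 are the two bridgehead carbons, each bearing one hydrogen, and the ring oxygen links them. C4 is bonded to C5 and C7 to C8, which places each bridgehead next to one of the substituted alkene carbons. The second double bond, C6-C9, carries one hydrogen on each carbon; C6 is bonded to C4 and C9 to C7. The carbons C4, C5, C8, C7, C9 and C6 make up a six-membered ring, and the oxygen spans it between C4 and C7.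

Which bonds are lost? C7-C9 breaks and C4-C6 breaks. These two single bonds are all that tie C6 and C9 to the rest of the molecule. No new bond forms between atoms that were unconnected in the reactant.

What do the separated pieces become? C6 and C9 leave as acetylene, each with its one hydrogen, joined now by a triple bond. In the other fragment, C7-C8 rises to a double bond, C5-C4 rises to a double bond, and C8-C5 drops to a single bond. The five-membered ring of the oxygen with C4, C5, C8 and C7 is now a furan, with the ester group on C5, the formyl group on C8, and one hydrogen each on C4 and C7.

Barriers from the reactant at its lowest located minimum, in electronic energy, in the gas phase, on geometries optimised at B3LYP-D3(BJ)/def2-SVP. This step's barrier reads 37.5 kcal/mol at M06-2X/def2-TZVP and 41.2 kcal/mol at ωB97M-V/def2-TZVP, a move by +3.7 kcal/mol. That move has a median of +3.8 kcal/mol in its class (153 steps computed alike) and runs from +3.4 kcal/mol to +4.3 kcal/mol in eight of ten: this step lies inside that span. The barrier at M06-2X/def2-TZVP with the class's median added came within 0.5 kcal/mol of the barrier at ωB97M-V/def2-TZVP in eight of ten or more of these steps: allow for as much on a next step of the class. On this step itself 37.5 kcal/mol with the median added gives 41.3 kcal/mol, 0.1 kcal/mol from the 41.2 kcal/mol at ωB97M-V/def2-TZVP: within that allowance.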